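How close can somebody come to this step with nothing but the drawn structures in hand?

Let us begin with what the forecaster could see, and what it could not. It had the structures, the bonds that change, the level of theory, the medium and the question asked of it. It had no number of the calculation, so every figure it offered came from reasoning alone. Keep the drawing beside you as we go. The step as drawn is `[Cl:6][C:7][Cl:3].CC(=O)[C:5]#[C:9]C(F)(F)F>>CC(=O)[C:5]1=[C:9](C(F)(F)F)[C@:7]1([Cl:6])[Cl:3]`. The step drawn here, read from left to right, is an addition of a singlet carbene to an alkyne (a cyclopropene forms). Partner A is `[Cl:6][C:7][Cl:3]`, which bears Cl3, Cl6 and C7, and partner B is `CC(=O)[C:5]#[C:9]C(F)(F)F`, which bears C5 and C9.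

Read the structures slowly. On the left, C7 carries Cl3 and Cl6 and is joined to nothing else. In the other molecule, C5 and C9 are linked by a triple bond, C5 bears the acetyl group and C9 bears the trifluoromethyl group. The product holds a three-membered ring. In it, C7-C5 and C7-C9 are the new bonds, and C5-C9 is drawn as a double bond.

Now follow the forecaster's thinking. The forecaster reasoned that partner A should act as an electrophile. It expected both groups on partner B to pull electron density out of the triple bond. It reasoned that attack on so depleted a pi system should be less favourable than attack on an electron-rich alkene, so the barrier should stand above those of simple alkenes. The forecaster expected the two new bonds to form unevenly. It reasoned that C7 should avoid the carbon beside the trifluoromethyl group and should lean toward C5 and its carbonyl. The forecaster expected C7-C5 to be the shorter of the two distances at the transition state, with C7-C9 the longer one. The forecaster concluded that both distances should stay clear of the ring bonds of the product and that the transition state should be early.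

With that on the table, we can turn to the calculation, one item at a time. It locates a saddle point with a single imaginary frequency of 170i cm-1, and the path has a single stage. Before any energy, the convention: barriers are counted from the complex of the two partners; unless something else is named they are given in enthalpy, in the gas phase, at ωB97M-V/def2-TZVP//B3LYP-D3(BJ)/def2-SVP. For this step the calculation gives a 2.6 kcal/mol barrier in enthalpy above the complex of the two partners at ωB97M-V/def2-TZVP//B3LYP-D3(BJ)/def2-SVP in the gas phase. The blind forecast of 10.0 kcal/mol for the barrier in enthalpy above the complex of the two partners at ωB97M-V/def2-TZVP//B3LYP-D3(BJ)/def2-SVP in the gas phase lies 7.4 kcal/mol over the calculated value.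

Then the distances, one bond at a time. The optimised structure has C7-C5 measuring 2.82 Å at the transition state. The forecast of 2.20 Å for C7-C5 is 0.62 Å shorter than the calculated value. The other new bond shows C7-C9 measuring 2.37 Å. The forecast of 2.50 Å for C7-C9 is 0.13 Å longer than the calculated value and counts as a hit. But the guess that C7-C5 would be the shorter of the two distances does not hold: C7 lies closer to C9 at the transition state. In the finished ring the calculation has C7-C5 measuring 1.47 Å at the product end of the path and C7-C9 measuring 1.46 Å.

Next, the motion that carries the system across the saddle point. C7-C5 makes up 23% of the stretching of the two forming bonds in the imaginary mode, and C7-C9 makes up 77% of the stretching of the two forming bonds in the imaginary mode.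

You may also ask what the energy of the whole step looks like. It comes with a -62.1 kcal/mol reaction energy in enthalpy between the minima at the two ends of the path at ωB97M-V/def2-TZVP//B3LYP-D3(BJ)/def2-SVP in the gas phase. The cost of reshaping the two molecules is worth a look as well: the electronic distortion energy of partner B at B3LYP-D3(BJ)/def2-SVP in the gas phase, 2.0 kcal/mol, is larger than that of partner A, 0.0 kcal/mol. Against that stands an electronic interaction energy of -6.6 kcal/mol between the two distorted partners at the transition state at B3LYP-D3(BJ)/def2-SVP in the gas phase.

The frontier orbitals come next. Partner A has the HOMO of partner A at -7.1 eV at B3LYP-D3(BJ)/def2-SVP, along with the LUMO of partner A at -3.4 eV at B3LYP-D3(BJ)/def2-SVP. Partner B has the HOMO of partner B at -7.9 eV at B3LYP-D3(BJ)/def2-SVP, along with the LUMO of partner B at -2.5 eV at B3LYP-D3(BJ)/def2-SVP. Across the two directions, the gap from the HOMO of partner A to the LUMO of partner B at B3LYP-D3(BJ)/def2-SVP, 4.6 eV, and the gap from the HOMO of partner B to the LUMO of partner A at B3LYP-D3(BJ)/def2-SVP, 4.5 eV, are about the same.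

One question remains: where on the path the saddle point lies. To answer it we need a convention: by bond order is meant the Wiberg bond order in the IAO basis, at B3LYP-D3(BJ)/def2-SVP. The forming bonds stand at C7-C5 with a bond order of 0.12 at the transition state and C7-C9 with a bond order of 0.16. The bonds already present in the partners show C5-C9 with a bond order of 2.60, Cl6-C7 with a bond order of 1.27 and C7-Cl3 with a bond order of 1.29. Counted as progress, C7-C5 stands at 11% of its change in bond order, and C7-C9 stands at 15% of its change in bond order. C7-C9 and C7-C5 are about equally far along at the transition state. The two forming bonds have made 13% of their change in bond order on average at the transition state. On the position of the saddle point along the path, the blind forecast that the transition state would be early holds: the saddle point is early.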